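I look at the drawing first: `[CH2:5]=[NH+:9][CH2-:2].C/[CH:4]=[CH:6]/C1CCC1>>C[C@@H:4]1[CH2:5][NH:9][CH2:2][C@H:6]1C1CCC1`. C4 carries a methyl group. C6 carries a cyclobutyl ring. C2 and C5 are bare methylene ends, and N9 stands between them. The step drawn here, read from left to right, is a 1,3-dipolar cycloaddition of an azomethine ylide to an alkene. Partner A is `[CH2:5]=[NH+:9][CH2-:2]`, which bears C2, C5 and N9, and partner B is `C/[CH:4]=[CH:6]/C1CCC1`, which bears C4 and C6.

Now the bonds. C5-C4 forms and C2-C6 forms. C4-C6 drops to a single bond, and C5-N9 drops to a single bond. I count the ring of the product: five atoms, with N9 among them.

What would one expect from these structures? The forecaster reasoned that any difference between the two new bonds would have to come from partner B. The forecaster judged that both alkyl groups would give only a weak electronic push. It thought the cyclobutyl ring on C6 the larger group, and it reasoned that the approach of C2 to C6 would be the harder one. The forecaster expected C5-C4 to be further along than C2-C6. It expected typical forming-bond lengths for both, with C2-C6 the longer. For the barrier, the forecaster reasoned that partner A should be a very reactive dipole. It reasoned that an alkene lacking any accepting group should raise the barrier. It expected a further free-energy cost for bringing two molecules together.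

I go to the transition state. The saddle point shows 2.45 Å for C5-C4 and 2.52 Å for C2-C6 at the transition state. The forecast of 2.20 Å for C5-C4 was 0.25 Å too short. The forecast of 2.30 Å for C2-C6 was 0.22 Å too short.

I need a measure for the bonds. The charges are IAO charges and the bond orders are of Wiberg's kind, in the IAO basis, at B3LYP-D3(BJ)/def2-SVP. How far has each new bond come? C5-C4 stands at 24% of its change in bond order at the transition state, and C2-C6 stands at 23% of its change in bond order. The bond order of C5-C4 at the transition state, 0.25, and that of C2-C6, 0.24, are about the same. The blind forecast that C5-C4 would be further along than C2-C6 at the transition state does not hold: at the transition state, C5-C4 and C2-C6 are about equally far along.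

And the bonds already present? The optimised structure has C4-C6 with a bond order of 1.65 at the transition state, C5-N9 with a bond order of 1.34 and N9-C2 with a bond order of 1.35.

Where does that put the saddle point? The transition state is early. The path has a single stage.

Which partner gives electrons? Partner A has given up 0.11 e of charge at the transition state, and partner B has taken up 0.11 e of charge at the transition state.

Now I want energies. Unless something else is named, barriers are counted from the separated molecules and given in free energy (low modes after Grimme, 1 atm), in the gas phase, at PBE0-D3(BJ)/def2-TZVP//B3LYP-D3(BJ)/def2-SVP. What does each partner pay to reach its shape? The electronic distortion energy of partner A at B3LYP-D3(BJ)/def2-SVP in the gas phase, 6.0 kcal/mol, and that of partner B, 5.8 kcal/mol, are about the same. Set side by side, the two distorted partners have an electronic interaction energy of -12.1 kcal/mol between the two distorted partners at the transition state at B3LYP-D3(BJ)/def2-SVP in the gas phase.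

How high is the climb? The calculation gives a 14.7 kcal/mol barrier above the separated molecules, in free energy (low modes after Grimme, 1 atm) at PBE0-D3(BJ)/def2-TZVP//B3LYP-D3(BJ)/def2-SVP in the gas phase. The blind forecast of 19.0 kcal/mol for the barrier in free energy (low modes after Grimme, 1 atm) above the separated molecules at PBE0-D3(BJ)/def2-TZVP//B3LYP-D3(BJ)/def2-SVP in the gas phase was 4.3 kcal/mol too high.

Where does the step end? The path closes with a reaction energy that comes to -51.2 kcal/mol between the separate, relaxed molecules of the two sides, in free energy (low modes after Grimme, 1 atm) at PBE0-D3(BJ)/def2-TZVP//B3LYP-D3(BJ)/def2-SVP in the gas phase.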